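`O=CC1C[CH2:6][CH2:3][NH:9]1`

Here C6-H3 forms, C3-H3 breaks and C3-C6 breaks: `O=CC1C[CH2:6][CH2:3][NH:9]1>>[H]/[C-:3]=[NH+:9]/C(C=O)C[CH3:6]`. The steps classed with this one are steps that start from one molecule, taken from two public data sets and computed anew; they share one pattern of bonds with it: a carbon-hydrogen bond forms, a carbon-carbon bond breaks, a carbon-hydrogen bond breaks and a carbon-nitrogen single bond becomes a double bond. In the steps of one class the same bonds change and the same ones share an atom; the members have at most 10 non-hydrogen atoms.

What is the reactant? It is one neutral molecule, a saturated five-membered ring of N9, C3, C6 and two unlabelled carbons. N9 bears one hydrogen and is bonded to C3 and to the ring carbon that carries the formyl group. C3 is a methylene carbon with H3 as one of its two hydrogens, and its ring neighbour C6 is a methylene carbon too.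

Which atoms change partners? H3 leaves C3 and ends on C6. In the same step the ring opens between C3 and C6. C3-N9 rises to a double bond.

What is new in the product? It is an open chain. C6 is now the methyl carbon of an ethyl group on the carbon that carries the formyl group. C3 is a terminal carbon with one hydrogen and a formal negative charge, and N9 carries one hydrogen and a formal positive charge.

What shape do the reacting atoms take at the saddle point? Three of the four named atoms form a ring, and the other labelled atom lies outside it.

B3LYP-D3(BJ)/def2-SVP, gas phase, for energies, geometries and harmonic frequencies alike; in this class one molecule passes through the saddle point, and both barriers count from the minimum at the reactant end of the path. Zero-point energy is what a molecule's vibrations keep at absolute zero; a barrier takes in its change from starting point to saddle point. This step's barrier: 71.1 kcal/mol in electronic energy, 66.2 kcal/mol with zero-point energy; the correction is -4.9 kcal/mol. 89 steps counted for the class: a median correction of -5.0 kcal/mol, four in five between -5.6 kcal/mol and -4.2 kcal/mol; this step's correction lies inside that range. An estimate for a further step of the class: its electronic barrier with 5.0 kcal/mol taken off, give or take 0.8 kcal/mol; at least four counted steps in five bear that out. On this step the rule predicts 66.1 kcal/mol, the calculation finds 66.2 kcal/mol, 0.1 kcal/mol away, inside the margin. On the same geometries the more reliable ωB97M-V/def2-TZVP gives this step an electronic barrier of 79.4 kcal/mol.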